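Start with what sits at the reacting atoms in `CC(=O)[C:7]#[N+:2][O-:5].CC(C)N(C)[C:9]#[N:8]>>CC(=O)[c:7]1[n:2][o:5][c:9](N(C)C(C)C)[n:8]1`. The step drawn here, read from left to right, is a 1,3-dipolar cycloaddition of a nitrile oxide to a nitrile. The first molecule, `CC(=O)[C:7]#[N+:2][O-:5]`, has an acetyl group whose carbonyl carbon is bonded directly to C7. C7 is joined by a triple bond to N2, which carries the positive charge, and N2 holds O5, which carries the negative charge. The reacting end of this molecule therefore has C7 at one side and O5 at the other, with N2 between them, and C7 bears no hydrogen. The second molecule, `CC(C)N(C)[C:9]#[N:8]`, has a cyano group, with C9 joined to N8 by a triple bond. C9 also sits on an amino nitrogen, and that nitrogen bears one methyl group and one isopropyl group. N8 has no substituent at all. The two molecules join end to end in one orientation: C7 goes to N8 and O5 goes to C9. Two bonds form, C7-N8 between the carbon of the nitrile oxide and the nitrogen of the cyano group, and O5-C9 between the oxygen and the cyano carbon. C7-N2 and N8-C9, each drawn as a triple bond in the reactants, each drop to a double bond when the product ring is written with localised bonds. N2 and O5 lose their formal charges. At the saddle point the reacting atoms form a ring of five atoms. The product, `CC(=O)[c:7]1[n:2][o:5][c:9](N(C)C(C)C)[n:8]1`, has a new five-membered ring, neutral as drawn, with the acetyl group on C7 and the amino group on C9. Geometries from B3LYP-D3(BJ)/def2-SVP; on them electronic energies in the gas phase, barriers from the separated molecules. This step's barrier is 5.6 kcal/mol at B3LYP-D3(BJ)/def2-SVP and 10.3 kcal/mol at ωB97M-V/def2-TZVP: it moves by +4.7 kcal/mol. That move has a median of +3.8 kcal/mol in its class (56 steps computed alike) and runs from +3.1 kcal/mol to +4.5 kcal/mol in eight of ten: this step lies over the upper end of that span. What to allow for on a next step of this class computed alike: 0.7 kcal/mol around the barrier at B3LYP-D3(BJ)/def2-SVP with the class's median added, as in eight of ten or more of these steps. On this step itself 5.6 kcal/mol with the median added gives 9.4 kcal/mol, 0.9 kcal/mol from the 10.3 kcal/mol at ωB97M-V/def2-TZVP: outside that allowance; without the median added the miss is 4.7 kcal/mol; this step is one of the 56 steps counted.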